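`[H]/N=[CH:4]/[C:2](C)=[CH:1]\N`

You start from the groups at the reacting atoms: an amino group on C1, a methyl group on C2 and an imine nitrogen on C4, in `[H]/N=[CH:4]/[C:2](C)=[CH:1]\N>>C[C:2]([CH2:1]N)=[C:4]=N`.

Sorted by what happens to the bonds, this step stands with steps that start from one molecule, from a public data set, recomputed alike, in which likewise a carbon-hydrogen bond forms, a carbon-hydrogen bond breaks, a carbon-carbon single bond becomes a double bond and a carbon-carbon double bond becomes a single bond. The class takes in which changing bonds share an atom and leaves out all else in a structure; in size the members go up to 8 non-hydrogen atoms.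

What is the reactant? It is an open chain: a double bond from C1 to C2, a single bond from C2 to C4, then a double bond from C4 to a nitrogen that bears one hydrogen of its own. C1 bears one hydrogen as well. C4 bears H4, and that is the hydrogen to watch. Where does it go? C4-H4 breaks and C1-H4 forms in the same step, with C2 lying between the two carbons that share the hydrogen. At the saddle point the reacting atoms C1, C2, C4 and H4 form a ring of four atoms. C2-C4 rises to a double bond, and C2-C1 drops to a single bond. What is new in the product, `C[C:2](=[C:4]=N)[CH2:1]N`? C4 now bears no hydrogen and stands in a cumulated chain between C2 and its nitrogen, a ketenimine, and C1 bears two hydrogens beside its amino group.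

Geometries from B3LYP-D3(BJ)/def2-SVP; on them electronic energies in the gas phase, barriers from the minimum at the reactant end of the path. +3.6 kcal/mol: by so much this step's barrier moves from B3LYP-D3(BJ)/def2-SVP, 75.9 kcal/mol, to ωB97M-V/def2-TZVP, 79.5 kcal/mol. Over 194 steps of the class, computed alike, that change has a median of +2.6 kcal/mol; its middle eight tenths run from +1.6 kcal/mol to +4.5 kcal/mol: this step lies inside that span. What carries over to a next step computed alike is the barrier at B3LYP-D3(BJ)/def2-SVP plus the class's median, with an allowance of 1.9 kcal/mol, as an estimate of the barrier at ωB97M-V/def2-TZVP: in the class itself that held for eight of ten or more of the steps. Left as it stands, this step's 75.9 kcal/mol at B3LYP-D3(BJ)/def2-SVP lies 3.6 kcal/mol from its barrier at ωB97M-V/def2-TZVP; with the median added the sum reads 78.5 kcal/mol and misses by 1.0 kcal/mol: within the allowance. This step is one of the 194 steps counted.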